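The ring of `C[C@@H:8]1[CH:9]=[C:6](C[Si](C)(C)C)[CH2:5][C:3]1=[O:1]` has five atoms. The carbonyl carbon C3 carries O1 and is bonded to C8, which bears a methyl group, and to the methylene carbon C5. C5 is joined to C6, which carries the trimethylsilylmethyl group, and C6 is double-bonded to C9, the ring carbon attached to C8. The step as drawn is `C[Si](C)(C)C[C:6]1=[CH:9][C@@H:8](C)[C:3](=[O:1])[CH2:5]1>>C[Si](C)(C)C[C:6](/[CH:9]=[CH:8]/C)=[CH2:5].[C-:3]#[O+:1]`. The step drawn here, read from left to right, is a cheletropic loss of carbon monoxide from a cyclic ketone to a diene. Read from the two sides, C8-C3 and C5-C3 break, C8-C9 rises to a double bond, C6-C5 rises to a double bond, and C9-C6 drops to a single bond.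

The forecaster pictured both ring bonds to C3 breaking in concert. It reasoned that the forming diene and the strengthening carbon-oxygen bond would compensate only partly at the transition state, because the ring would have to open wide before the new conjugation could form. It thought the silylmethyl group on C6 would stabilize some positive character at that carbon. It thought the methyl group on C8 would slightly weaken C8-C3. The barrier should therefore sit somewhat below that of the bare ring, but it should stay in the range of two bonds breaking in concert. For the reaction energy, the forecaster reasoned that breaking two sigma bonds would cost more than the step would return. Those returns would be a second pi bond in the diene, the conjugation of its two double bonds and the triple bond of carbon monoxide. The forecaster concluded that the step should be uphill in electronic energy.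

Unless something else is named, an energy here is an electronic energy at ωB97M-V/def2-TZVP on geometries from B3LYP-D3(BJ)/def2-SVP in the gas phase, and a barrier is counted from the reactant at its lowest located minimum. The calculation gives a barrier of 54.5 kcal/mol in electronic energy above the reactant at its lowest located minimum at ωB97M-V/def2-TZVP//B3LYP-D3(BJ)/def2-SVP in the gas phase. The blind forecast of 47.0 kcal/mol for the barrier in electronic energy above the reactant at its lowest located minimum at ωB97M-V/def2-TZVP//B3LYP-D3(BJ)/def2-SVP in the gas phase was 7.5 kcal/mol too low.

The same saddle point can be quoted in other kinds of energy. Zero-point energy comes first, with a barrier of 52.1 kcal/mol in electronic energy with zero-point energy above the reactant at its lowest located minimum at ωB97M-V/def2-TZVP//B3LYP-D3(BJ)/def2-SVP in the gas phase. The enthalpy of activation is the enthalpy difference between the saddle point and the reactant minimum, which includes zero-point and thermal energy on top of the electronic energy. Its value appears as a barrier of 52.4 kcal/mol in enthalpy above the reactant at its lowest located minimum at ωB97M-V/def2-TZVP//B3LYP-D3(BJ)/def2-SVP in the gas phase. The harmonic treatment then brings a barrier of 52.6 kcal/mol in free energy (harmonic, 1 atm) above the reactant at its lowest located minimum at ωB97M-V/def2-TZVP//B3LYP-D3(BJ)/def2-SVP in the gas phase. Treating the low modes after Grimme brings a barrier of 52.0 kcal/mol in free energy (low modes after Grimme, 1 atm) above the reactant at its lowest located minimum at ωB97M-V/def2-TZVP//B3LYP-D3(BJ)/def2-SVP in the gas phase. With the other standard state, the harmonic treatment has a barrier of 52.6 kcal/mol in free energy (harmonic, 1 M) above the reactant at its lowest located minimum at ωB97M-V/def2-TZVP//B3LYP-D3(BJ)/def2-SVP in the gas phase, and the low-mode treatment has a barrier of 52.0 kcal/mol in free energy (low modes after Grimme, 1 M) above the reactant at its lowest located minimum at ωB97M-V/def2-TZVP//B3LYP-D3(BJ)/def2-SVP in the gas phase.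

The count can also start from the minimum at the reactant end of the path, which gives a barrier of 54.5 kcal/mol in electronic energy above the minimum at the reactant end of the path at ωB97M-V/def2-TZVP//B3LYP-D3(BJ)/def2-SVP in the gas phase.

The path ends with a reaction energy of 24.4 kcal/mol in electronic energy between the minima at the two ends of the path at ωB97M-V/def2-TZVP//B3LYP-D3(BJ)/def2-SVP in the gas phase. Beside it stands a reaction energy of 27.5 kcal/mol in electronic energy between the minima at the two ends of the path at B3LYP-D3(BJ)/def2-SVP in the gas phase. The products arrive at a reaction energy of 24.2 kcal/mol in electronic energy between the separate, relaxed molecules of the two sides at ωB97M-V/def2-TZVP//B3LYP-D3(BJ)/def2-SVP in the gas phase. The blind forecast of 20.0 kcal/mol for the reaction energy in electronic energy between the separate, relaxed molecules of the two sides at ωB97M-V/def2-TZVP//B3LYP-D3(BJ)/def2-SVP in the gas phase was 4.2 kcal/mol too low.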